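Let us begin with what the two paths share. We draw the same two molecules for both: the nitrone `C/[N+:6]([O-:4])=[CH:3]/c1ccccc1Cl` and the alkyne `c1coc([C:2]#[CH:9])c1`. In the nitrone, N6 carries a methyl group and a formal positive charge, O4 carries a formal negative charge, and C3 carries one hydrogen and a phenyl ring with chlorine at its ortho position. In the alkyne, C2 carries the furan ring and C9 carries a hydrogen. On either path, two bonds form: C3 takes up one alkyne carbon, O4 takes up the other, and the reacting atoms form a ring of five atoms at the transition state. On either path, too, C3-N6 drops to a single bond, and C2 and C9 stay joined by a double bond in the new ring as drawn.

The fork is the way round that the alkyne meets the nitrone. On the substituted carbon at oxygen path, `C/[N+:6]([O-:4])=[CH:3]/c1ccccc1Cl.c1coc([C:2]#[CH:9])c1>>C[N:6]1[O:4][C:2](c2ccco2)=[CH:9][C@H:3]1c1ccccc1Cl`, C3-C9 and O4-C2 are the new bonds. The furan ring then stands on the ring carbon joined to O4, in `CN1OC(c2ccco2)=C[C@H]1c1ccccc1Cl`. On the substituted carbon at carbon path, `C/[N+:6]([O-:4])=[CH:3]/c1ccccc1Cl.c1coc([C:2]#[CH:9])c1>>C[N:6]1[O:4][CH:9]=[C:2](c2ccco2)[C@@H:3]1c1ccccc1Cl`, C3-C2 and O4-C9 are the new bonds. The furan ring now stands on the ring carbon joined to C3, in `CN1OC=C(c2ccco2)[C@@H]1c1ccccc1Cl`.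

That leaves us with some open questions for the board. Where along the way do the saddle points lie? How high is each one? How is charge spread over O4, C2 and C9 in each? And what separates the two products in energy?

We need our terms in place to talk about progress: by bond order is meant the Wiberg bond order in the IAO basis, by charge the IAO charge, at B3LYP-D3(BJ)/def2-SVP. Now we can place the saddle points along their paths: the transition state is early in both paths. Setting the two structures side by side, the two paths are about the same in the mean share of their change in bond order that the two forming bonds have made, the charge on C3 and the synchronicity, all at the transition state.

Next we turn to the heights, and here is our convention: energies are given in electronic energy at ωB97M-V/def2-TZVP//B3LYP-D3(BJ)/def2-SVP in the gas phase and a barrier is counted from the separated molecules, unless something else is named. Putting the two saddle points on one scale, going from the substituted carbon at oxygen path to the substituted carbon at carbon path lowers the barrier in electronic energy above the separated molecules at ωB97M-V/def2-TZVP//B3LYP-D3(BJ)/def2-SVP in the gas phase by 1.4 kcal/mol, from 14.1 kcal/mol to 12.7 kcal/mol. The substituted carbon at carbon path is favoured over the substituted carbon at oxygen path, of the paths computed.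

Now let us look at the charges, beginning with the oxygen. O4 takes up a new bond on each path, to C2 on one and to C9 on the other. Comparing that atom across the two saddle points, the charge on O4 at the transition state of the substituted carbon at carbon path, -0.40 e, is more positive than that at the transition state of the substituted carbon at oxygen path, -0.43 e.

And the two alkyne carbons? On the substituted carbon at oxygen path, C9 is the carbon meeting C3, and C2 is the one meeting O4. The optimised structure has a charge of -0.23 e on C9 at the transition state of the substituted carbon at oxygen path and a charge of 0.00 e on C2. The roles swap on the substituted carbon at carbon path, with C2 meeting C3 and C9 meeting O4. Here we write down a charge of -0.12 e on C2 at the transition state of the substituted carbon at carbon path and a charge of -0.11 e on C9.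

Let us move on to the two products, with their furan rings in different places on the new ring. Comparing them, the reaction energy in electronic energy between the separate, relaxed molecules of the two sides at ωB97M-V/def2-TZVP//B3LYP-D3(BJ)/def2-SVP in the gas phase on the substituted carbon at oxygen path, -50.4 kcal/mol, and that on the substituted carbon at carbon path, -50.0 kcal/mol, are about the same.

One more line goes on the board, from the method that supplied the geometries: the barrier in electronic energy above the separated molecules at B3LYP-D3(BJ)/def2-SVP in the gas phase on the substituted carbon at oxygen path, 9.9 kcal/mol, is higher than that on the substituted carbon at carbon path, 8.2 kcal/mol.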